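Start with what is drawn in `[CH2:8]=[CH:9][O:2][CH2:5]/[CH:7]=[CH:3]\OC`. A methoxy group sits on C3, which is one end of the C3-C7 double bond and also carries one hydrogen. C7 carries one hydrogen and is joined to C5, a methylene that is bonded to the ether oxygen O2. On the other side of O2 stands C9, with one hydrogen, double-bonded to C8, a bare methylene end. As drawn, the methoxy group and C5 lie on the same side of the double bond between C3 and C7. The methoxy group is the one substituent on the chain of six atoms that runs from C3 to C8, and its oxygen is attached directly to a reacting carbon.

The step joins the two ends of that chain: C8-C3 forms, a new carbon-carbon bond, and O2-C5 breaks. In the same step, C9-O2 rises to a double bond, C5-C7 rises to a double bond, C8-C9 drops to a single bond and C7-C3 drops to a single bond. The reacting atoms C3, C7, C5, O2, C9 and C8 form a ring of six atoms at the transition state, in the shape of a chair.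

The product is the open-chain aldehyde `[CH2:5]=[CH:7][C@H:3]([CH2:8][CH:9]=[O:2])OC`. O2, once the ether oxygen, is now the carbonyl oxygen on C9, and C8 is a methylene between C9 and C3. C7 and C5 make up a vinyl group with C5 as its methylene end. The methoxy group stays on C3, which now bears four different groups: hydrogen, methoxy, vinyl and the arm ending in the aldehyde. C3 is therefore a stereocentre, drawn with one configuration.

For this reaction's class there is a card, counted over 51 reactions that we computed ourselves; as drawn, each is a Claisen-type [3,3]-sigmatropic rearrangement of an allyl vinyl or allyl aryl ether, sulfide or amine, and each has a path that joins its two ends; all of them are computed here along the path that passes through a chair-shaped saddle point, start from a 6-substituted allyl vinyl ether, and vary in the (Z) group on the end carbon of the allyl part. At ωB97M-V/def2-TZVP//B3LYP-D3(BJ)/def2-SVP in the gas phase, all energies are electronic; a barrier counts from the minimum at the reactant end of the path. The card's barriers have a median of 32.1 kcal/mol; eight of ten lie between 31.1 kcal/mol and 34.0 kcal/mol. How far such an estimate carries, the members show: left out in turn and given the median of the others, they are missed by 1.0 kcal/mol on the mean; for 96% of them the estimate lies within two kcal/mol. Made without this reaction, the estimate is 32.2 kcal/mol. Calculated, the barrier is 30.7 kcal/mol. Among the card's barriers this one lies under the lower end of the span that holds eight of ten. The estimate missed by 1.5 kcal/mol, too high; that is about as large as the card's mean error of 1.0 kcal/mol. At the saddle point, C8-C3 measures 2.35 Å to 2.44 Å in eight of ten of the card's reactions, 2.40 Å by the card's estimate and 2.45 Å in the calculation; O2-C5 measures 1.90 Å to 2.01 Å in eight of ten of the card's reactions, 1.96 Å by the card's estimate and 2.03 Å in the calculation. As judged by how far its bonds have changed, the saddle point is central.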